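Start with the drawing, and with the groups that sit on the reacting atoms: `F[C:1](=[CH2:6])[CH:2]=[O:8].C1C[CH:7]=[CH:4]O1>>F[C:1]1=[CH:2][O:8][C@@H:4]2OCC[C@@H:7]2[CH2:6]1`. As drawn, from left to right, this step is a hetero-Diels-Alder reaction of a heterodiene with an alkene.

What does the left-hand molecule carry? It is a chain of four atoms, C6, C1, C2 and O8. C6 is a methylene end, double-bonded to C1; C1 bears the fluorine; C2 bears one hydrogen and is double-bonded to O8, which makes it an aldehyde group. And the right-hand molecule? It is a five-membered ring with one oxygen, and its double bond joins C7 to C4. C4 bears the ring oxygen and one hydrogen, while C7 bears a ring methylene group and one hydrogen.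

Which bonds change? Two bonds form: C6-C7 and O8-C4. C7-C4, C6-C1 and C2-O8 each drop to a single bond, and C1-C2 rises to a double bond. What is new in the product? A six-membered ring holding O8 is fused to the five-membered ring along C7-C4, and C4 now bears two oxygens.

In this class two molecules meet at the saddle point; its barriers here are measured from the separated molecules, at B3LYP-D3(BJ)/def2-SVP, gas phase, on that level's own geometries and harmonic frequencies. The zero-point energy is the vibrational energy left at absolute zero; the saddle point's share less the starting point's is added to the electronic barrier. This step's barrier goes from 11.0 kcal/mol in electronic energy to 13.1 kcal/mol with zero-point energy: by +2.1 kcal/mol. Four in five of 153 counted steps of the class show a correction from +1.4 kcal/mol to +2.0 kcal/mol, median +1.7 kcal/mol; this step's correction lies over that range. On a further step of the class add 1.7 kcal/mol to the electronic barrier and keep a margin of 0.3 kcal/mol: that held in at least four of five counted steps. For this step the sum is 12.7 kcal/mol, the computed barrier 13.1 kcal/mol: a gap of 0.4 kcal/mol, outside the margin. This step's electronic barrier is better taken from ωB97M-V/def2-TZVP, which on the same geometries gives 19.2 kcal/mol.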